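In the ylide `C/[N+:2]([CH2-:7])=[CH:3]/C`, a methyl group sits on N2, C3 carries a methyl group and one hydrogen, and C7 is a methylene end with two hydrogens. In the alkyne `COC(=O)C[C:1]#[CH:9]`, C9 is the terminal carbon with one hydrogen, and C1 carries a methylene group that links it to a methyl ester group. The product is `COC(=O)C[C:1]1=[CH:9][CH2:7][N:2](C)[C@@H:3]1C`. The step drawn here, read from left to right, is a 1,3-dipolar cycloaddition of an azomethine ylide to an alkyne. On the product side, two bonds are new: C3-C1 forms between the methyl-bearing carbon of the ylide and the substituted alkyne carbon, and C7-C9 forms between the methylene end and the terminal alkyne carbon. C3-N2, a double bond in the ylide, drops to a single bond. C1-C9, a triple bond in the alkyne, drops to a double bond. The formal charges of the ylide, positive on N2 and negative on C7, are absent from the product, which is drawn with no formal charge on any atom. The product holds a ring of five atoms, read round as C1, C9, C7, N2 and C3. C3 is a stereocentre there, drawn with one configuration. The energies are electronic, in the gas phase; by reaction energy is meant the difference between the separate, relaxed molecules of the two sides; the two levels differ in how the energy is computed, not in the structures: the geometries are those of B3LYP-D3(BJ)/def2-SVP. For this step the calculation gives a reaction energy of -86.4 kcal/mol at B3LYP-D3(BJ)/def2-SVP and of -78.1 kcal/mol at B3LYP-D3(BJ)/def2-TZVP; that is a shift of +8.3 kcal/mol. For this class (482 counted steps), shifts run from +5.8 kcal/mol to +8.2 kcal/mol in eight cases of ten, with a median of +7.2 kcal/mol; among those counted, this step lies over that span. For a further step in this class, add 7.2 kcal/mol to its reaction energy at B3LYP-D3(BJ)/def2-SVP to estimate the one at B3LYP-D3(BJ)/def2-TZVP, with a margin of 1.4 kcal/mol, that span's farthest reach from its median; it is the shift's spread that the margin measures: how near either level comes to the true value is another matter. Worked on this step, -86.4 kcal/mol plus 7.2 kcal/mol makes -79.2 kcal/mol, where B3LYP-D3(BJ)/def2-TZVP gives -78.1 kcal/mol, 1.1 kcal/mol away, inside the margin; a step beyond the span's end nearer the median can still lie inside the margin, which is the span's longer side.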